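The forecaster had a drawing of the ring `CCO[C:5]1=[C:6](C)[CH2:7][S:3](=O)(=O)[CH2:1]1`, the two products and the list of bonds that change. It had nothing from any calculation: energies, distances and charges were all hidden from it. The ring has five atoms: S3, C1, C5, C6 and C7. An ethoxy group stands on C5 and a methyl group on C6. C5 and C6 share the ring's double bond, and S3 carries two oxygens between C1 and C7. In the reaction C7-S3 and C1-S3 break and sulfur dioxide leaves. C7-C6 and C5-C1 rise to double bonds, and C6-C5 drops to a single bond. What remains is the diene `C=C(C)C(=C)OCC`.

The forecaster assumed a usual cost for losing sulfur dioxide from a ring like this, and it reasoned that the ethoxy and methyl groups would shave something off that cost. The forecaster reasoned that both groups would push electrons into the growing diene. It expected the ethoxy oxygen to help C5 carry positive character as C1-S3 stretched, which was a mistake: stretching that bond would put such character on C1 and C6, the ends of an allyl unit, and not on C5 in the middle. From that premise it judged C1-S3 to be the weaker bond, and it expected that bond to stand longer than C7-S3 at the transition state. The forecaster expected a clear gain in free energy on the way to the products, and it concluded that the transition state should be central, with both bonds to sulfur stretched and neither one gone.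

Now the calculation, beginning with the top of the climb. In the calculation the transition state carries a single imaginary frequency of 284i cm-1, and the path has a single stage. Of the stretching of the two breaking bonds in the imaginary mode, C7-S3 makes up 73%.

The relaxed ring has C7-S3 at 1.83 Å at the reactant end of the path and C1-S3 at 1.83 Å. The optimised transition state has C7-S3 at 2.38 Å at the transition state. The forecast of 2.35 Å for C7-S3 came out 0.03 Å too short, which counts as a hit. The other bond to sulfur shows C1-S3 at 2.04 Å, and the forecast of 2.45 Å for C1-S3 came out 0.41 Å too long. The guess that C1-S3 would stand longer than C7-S3 did not hold.

Distances tell part of the story; for the rest, the bond orders are of Wiberg's kind, in the IAO basis and the charges are IAO charges, at B3LYP-D3(BJ)/def2-SVP. The two bonds to sulfur show a C7-S3 bond order of 0.32 at the transition state and a C1-S3 bond order of 0.54. The carbon chain from C7 to C1 shows a C7-C6 bond order of 1.38, a C5-C1 bond order of 1.18 and a C6-C5 bond order of 1.40. On sulfur the calculation places a charge of 1.93 e on S3 at the reactant end of the path and a charge of 1.56 e on S3 at the transition state. One carbon end carries a charge of -0.44 e on C7 at the reactant end of the path and a charge of -0.30 e on C7 at the transition state. The other carbon end carries a charge of -0.47 e on C1 at the reactant end of the path and a charge of -0.42 e on C1 at the transition state.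

How far have the two bonds gone? C7-S3 stands at 57% of its change in bond order, and C1-S3 stands at 33% of its change in bond order. At the transition state, C1-S3 is less advanced than C7-S3. On average the two breaking bonds stand at 45% of their change in bond order at the transition state. Concerning where the transition state lies along the path, the blind forecast that the transition state would be central holds: the transition state is central.

That leaves the energy. For these numbers, what follows is free energy (harmonic, 1 M) at ωB97X-D/def2-SVP on geometries from B3LYP-D3(BJ)/def2-SVP in the gas phase wherever nothing else is named, with each barrier counted from the reactant at its lowest located minimum. Between the two sides of the reaction stands a reaction energy of -3.5 kcal/mol in free energy (harmonic, 1 M) between the separate, relaxed molecules of the two sides at ωB97X-D/def2-SVP//B3LYP-D3(BJ)/def2-SVP in the gas phase.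

How much does a surrounding medium move the climb? Going from the gas phase to the SMD (solvation model based on density) continuum model of acetonitrile at B3LYP-D3(BJ)/def2-SVP, in electronic energy, moves the barrier, counted from the reactant at its lowest located minimum, by 0.3 kcal/mol, which counts as about the same. Going from the gas phase to the SMD (solvation model based on density) continuum model of toluene at B3LYP-D3(BJ)/def2-SVP, in electronic energy, moves the barrier, counted from the reactant at its lowest located minimum, by 0.4 kcal/mol, which counts as about the same.

Now the climb itself. Keeping the structures of the saddle point and of the minima on both sides as B3LYP-D3(BJ)/def2-SVP gave them, the barrier in free energy (harmonic, 1 M) above the reactant at its lowest located minimum in the gas phase is 15.8 kcal/mol at B3LYP-D3(BJ)/def2-SVP, 18.1 kcal/mol at B3LYP/6-31G(d), 18.2 kcal/mol at B3LYP-D3(BJ)/6-31G(d), 27.6 kcal/mol at PBE0-D3(BJ)/def2-TZVP and 24.2 kcal/mol at ωB97X-D/def2-SVP. The blind forecast of 32.0 kcal/mol for the barrier in free energy (harmonic, 1 M) above the reactant at its lowest located minimum at ωB97X-D/def2-SVP//B3LYP-D3(BJ)/def2-SVP in the gas phase came out 7.8 kcal/mol too high.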